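`Fc1c(F)c(F)c([N:7]=[N+:1]=[N-:9])c(F)c1F.Fc1cc(F)cc([C:4]#[N:8])c1`

Both reactions start from the same nitrile, `N#Cc1cc(F)cc(F)c1`, and both bring an azide chain N7, N1, N9 to its cyano group. What has to be known before anything else is which bonds are at stake, and the drawing tells that: `Fc1c(F)c(F)c([N:7]=[N+:1]=[N-:9])c(F)c1F.Fc1cc(F)cc([C:4]#[N:8])c1>>Fc1cc(F)cc(-[c:4]2[n:7](-c3c(F)c(F)c(F)c(F)c3F)[n:1][n:9][n:8]2)c1`. N7-C4 forms and N9-N8 forms. The product holds a five-membered ring of one carbon and four nitrogens, and the reaction of the second azide ends in the same kind of ring.

What differs is one group. In `[N-:9]=[N+:1]=[N:7]c1c(F)c(F)c(F)c(F)c1F` N7 bears a pentafluorophenyl group, and in `[N-:9]=[N+:1]=[N:7]c1ccc(Cl)cc1` it bears a 4-chlorophenyl group. The change therefore sits directly on an atom that gains a bond, while N1 stands between it and N9, the other end of the chain.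

A sceptic wants three things settled before any talk of effects. Does the swap touch the barrier at all? Does it reach N7-C4 differently from N9-N8? And does it alter where the step ends?

The barrier comes first. Energies are given in electronic energy at ωB97M-V/def2-TZVP//B3LYP-D3(BJ)/def2-SVP in the gas phase and a barrier is counted from the separated molecules, unless something else is named. In the calculation, going from the 4-chlorophenyl member to the pentafluorophenyl member lowers the barrier in electronic energy above the separated molecules at ωB97M-V/def2-TZVP//B3LYP-D3(BJ)/def2-SVP in the gas phase by 1.9 kcal/mol, from 25.5 kcal/mol to 23.6 kcal/mol.

A barrier alone leaves open what the bonds are doing at the saddle point of each member. By bond order is meant the Wiberg bond order in the IAO basis, by charge the IAO charge, at B3LYP-D3(BJ)/def2-SVP. The group stands on N7. Has N7-C4, on the atom that carries the group, run on past N9-N8 in the pentafluorophenyl member? N7-C4 and N9-N8 are about equally far along at the transition state of the pentafluorophenyl member. Now the other reaction: at the transition state of the 4-chlorophenyl member, N7-C4 and N9-N8 are about equally far along.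

How far has each bond come across the pair, and what charges do the reacting atoms carry? The two members are about the same in the share of its change in bond order that N7-C4 has made, the share of its change in bond order that N9-N8 has made, the charge on N7, the charge on N9, the charge on C4 and the charge on N8, all at the transition state. And where on the path do these structures stand? The transition state is early in both members.

Then the far end of the path needs checking. Does the product side differ between the pair? The reaction energy in electronic energy between the separate, relaxed molecules of the two sides at ωB97M-V/def2-TZVP//B3LYP-D3(BJ)/def2-SVP in the gas phase for the 4-chlorophenyl member, -30.8 kcal/mol, and that for the pentafluorophenyl member, -30.1 kcal/mol, are about the same.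

One last question concerns the method behind the geometries: what do the barriers look like there? The barrier in electronic energy above the separated molecules at B3LYP-D3(BJ)/def2-SVP in the gas phase for the pentafluorophenyl member, 19.5 kcal/mol, is lower than that for the 4-chlorophenyl member, 21.1 kcal/mol.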